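I start with what is drawn: `C/[CH:3]=[CH:8]/[CH:1]=[CH:6]/CO.FC(F)C[CH:4]=[O:2]>>C[C@@H:3]1[CH:8]=[CH:1][C@H:6](CO)[O:2][C@@H:4]1CC(F)F`. I read the groups one at a time. C3 is one end of the diene and carries a methyl group. C6 is the other end and carries a hydroxymethyl group. C8 and C1 lie between them in the chain, each with only a hydrogen. C4 is the aldehyde carbon, O2 is its oxygen, and C4 carries a difluoroethyl group.

Now I pair the ends. C3-C4 forms. C6-O2 forms. C4-O2 drops to a single bond. C3-C8 and C1-C6 drop to single bonds, and C8-C1 gains double-bond character. The step drawn here, read from left to right, is a hetero-Diels-Alder reaction of a diene with a heterodienophile. The saddle point has the reacting atoms in a ring of six atoms, and it is endo.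

Next I fix the geometries. The saddle point and the minima on both sides were optimised at B3LYP-D3(BJ)/def2-SVP, and every other level here is a single point on those geometries. Two questions are open. What do the barrier and the reaction energy come to at each basis set? By how much does the barrier shift from one basis set to the next?

Here the level is B3LYP-D3(BJ)/def2-SVP in the gas phase, energies are told in electronic energy and a barrier is measured from the separated molecules, save where something else is named. I begin with the geometry's own level. The calculation finds a 12.9 kcal/mol barrier at B3LYP-D3(BJ)/def2-SVP in the gas phase, in electronic energy, above the separated molecules. The full step carries a reaction energy of -29.9 kcal/mol at B3LYP-D3(BJ)/def2-SVP in the gas phase, in electronic energy, between the separate, relaxed molecules of the two sides.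

I take the next basis set. On those same geometries I get a 12.9 kcal/mol barrier at B3LYP-D3(BJ)/6-31G(d)//B3LYP-D3(BJ)/def2-SVP in the gas phase, in electronic energy, above the separated molecules. The full step carries a reaction energy of -29.5 kcal/mol at B3LYP-D3(BJ)/6-31G(d)//B3LYP-D3(BJ)/def2-SVP in the gas phase, in electronic energy, between the separate, relaxed molecules of the two sides. In electronic energy in the gas phase, the change from B3LYP-D3(BJ)/def2-SVP to B3LYP-D3(BJ)/6-31G(d)//B3LYP-D3(BJ)/def2-SVP moves the barrier, counted from the separated molecules, by 0.0 kcal/mol: the two values count as about the same.

One basis set remains, again as a single point. Here I write down an 18.7 kcal/mol barrier at B3LYP-D3(BJ)/def2-TZVP//B3LYP-D3(BJ)/def2-SVP in the gas phase, in electronic energy, above the separated molecules. For the full step I write down a reaction energy of -22.2 kcal/mol at B3LYP-D3(BJ)/def2-TZVP//B3LYP-D3(BJ)/def2-SVP in the gas phase, in electronic energy, between the separate, relaxed molecules of the two sides. In electronic energy in the gas phase, the change from B3LYP-D3(BJ)/def2-SVP to B3LYP-D3(BJ)/def2-TZVP//B3LYP-D3(BJ)/def2-SVP raises the barrier, counted from the separated molecules, by 5.8 kcal/mol. Outside that comparison, ωB97M-V/def2-TZVP, which benchmarks usually find more accurate, gives this step a barrier of 19.7 kcal/mol and a reaction energy of -31.3 kcal/mol on the same geometries.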